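Question: the azide `[N-]=[N+]=Nc1ccc(F)cc1` and the cyclopropene `CC1=CC1` can join in two orientations; what does each orientation make, how do the two transition states differ, and how high are the barriers?

Begin with the groups on the reacting atoms. In the labelled azide `Fc1ccc([N:2]=[N+:9]=[N-:4])cc1`, N2 carries the fluorophenyl ring, N9 is the central nitrogen with the formal positive charge, and N4 is the terminal nitrogen with the formal negative charge. In the labelled cyclopropene `C[C:1]1=[CH:7]C1`, C1 bears the methyl group and C7 bears a hydrogen; the two are joined by the double bond of a ring of three carbons, whose remaining member is a methylene group. The two ends of the azide are unlike, and the two ends of the alkene are unlike. That gives the fork.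

On the methyl-bearing carbon at substituted nitrogen path, N2-C1 forms and N4-C7 forms, which gives `C[C@:1]12C[C@H:7]1[N:4]=[N:9][N:2]2c1ccc(F)cc1`. On the methyl-bearing carbon at terminal nitrogen path, N2-C7 forms and N4-C1 forms, which gives `C[C@@:1]12C[C@@H:7]1[N:2](c1ccc(F)cc1)[N:9]=[N:4]2`. In either case C1-C7 drops to a single bond, a new ring closes onto the three-membered one, and the product keeps one nitrogen-nitrogen double bond. At each transition state the reacting atoms form a ring of five atoms. What is open can be put as questions. How far along is each transition state? Do the two new bonds of a path keep pace with each other? How is the charge spread over C1 and C7? How high is each barrier, and how far apart are the two?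

For the bookkeeping, charges are IAO charges and bond orders are Wiberg bond orders in the IAO basis, at B3LYP-D3(BJ)/def2-SVP. On the position of the saddle points, the transition state is early in both paths. Several quantities give no handle on the fork: the two paths are about the same in the mean share of their change in bond order that the two forming bonds have made, the charge on N2 and the charge on N4, all at the transition state.

What differs comes next, and the pace of the bonds is one such item. As a measure of how evenly all the changing bonds move, the synchronicity at the transition state of the methyl-bearing carbon at substituted nitrogen path, 0.89, is smaller than that at the transition state of the methyl-bearing carbon at terminal nitrogen path, 0.97. For the second orientation there is a statement on the new bonds themselves: at the transition state of the methyl-bearing carbon at terminal nitrogen path, N4-C1 and N2-C7 are about equally far along.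

Now the two carbons. With the methyl-bearing carbon at the substituted nitrogen, the population analysis shows a charge of 0.05 e on C1 at the transition state of the methyl-bearing carbon at substituted nitrogen path and a charge of -0.17 e on C7. With the methyl-bearing carbon at the terminal nitrogen, it shows a charge of 0.01 e on C1 at the transition state of the methyl-bearing carbon at terminal nitrogen path and a charge of -0.14 e on C7.

Energies follow, and their convention has to be fixed beforehand: barriers are counted from the separated molecules; unless something else is named they are given in electronic energy, in the gas phase, at ωB97M-V/def2-TZVP//B3LYP-D3(BJ)/def2-SVP. For the heights of the two saddle points, the calculation finds that the barrier in electronic energy above the separated molecules at ωB97M-V/def2-TZVP//B3LYP-D3(BJ)/def2-SVP in the gas phase on the methyl-bearing carbon at terminal nitrogen path, 15.1 kcal/mol, and that on the methyl-bearing carbon at substituted nitrogen path, 14.5 kcal/mol, are about the same. The same question can be asked with the energies of the method that gave the geometries, where the barrier in electronic energy above the separated molecules at B3LYP-D3(BJ)/def2-SVP in the gas phase on the methyl-bearing carbon at terminal nitrogen path, 9.9 kcal/mol, and that on the methyl-bearing carbon at substituted nitrogen path, 9.1 kcal/mol, are about the same. On the product side, the reaction energy in electronic energy between the separate, relaxed molecules of the two sides at ωB97M-V/def2-TZVP//B3LYP-D3(BJ)/def2-SVP in the gas phase on the methyl-bearing carbon at terminal nitrogen path, -55.5 kcal/mol, is lower than that on the methyl-bearing carbon at substituted nitrogen path, -54.3 kcal/mol.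

That leaves the gap between the two orientations. Computed from the common zero, the barrier in electronic energy above the separated molecules at ωB97M-V/def2-TZVP//B3LYP-D3(BJ)/def2-SVP in the gas phase of the methyl-bearing carbon at substituted nitrogen path and that of the methyl-bearing carbon at terminal nitrogen path lie 0.6 kcal/mol apart, which counts as about the same. As for the verdict, the methyl-bearing carbon at substituted nitrogen path and the methyl-bearing carbon at terminal nitrogen path lie too close to name a winner.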